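Notes to self, reading the drawing: `N#C[C-:9]([N+:5](C1CC1)=[CH2:1])[C:7](C1CCC1)=[O:3]>>N#C[C:9]1=[C:7](C2CCC2)[O:3][CH2:1][N:5]1C1CC1`. C9 carries the cyano group and a formal negative charge, and it is bonded to N5 and to C7. N5 carries the cyclopropyl ring, a formal positive charge and a double bond to the methylene end, C1. C7 carries the cyclobutyl ring and a double bond to the oxygen O3.

As drawn, from left to right, this step is a ring closure of an acyl azomethine ylide to a 4-oxazoline.

Bookkeeping. The atoms run as a chain, C1, N5, C9, C7, O3, so joining the two ends closes a five-membered ring. C1-O3 forms. Nothing is drawn as breaking. N5-C1 drops to a single bond, C7-O3 drops to a single bond, and C9-C7 rises to a double bond. In the product, C9 still has the cyano group, N5 the cyclopropyl ring and C7 the cyclobutyl ring, and the formal charges are gone.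

So what stays open? How close are C1 and O3 at the transition state? How far has the new bond come by then? What have the drawn double bonds and C9-C7 done by that point? Which way do the charges on the two joining atoms move? And how high is the climb?

For the numbers, by bond order is meant the Wiberg bond order in the IAO basis, by charge the IAO charge, at B3LYP-D3(BJ)/def2-SVP.

Start with the closing bond. The optimised saddle point has C1-O3 at 2.09 Å at the transition state, to be set beside C1-O3 at 1.45 Å at the product end of the path. In bond-order terms, C1-O3 stands at 30% of its change in bond order at the transition state, with a bond order of 0.34 for C1-O3. The bonds that shift between single and double come next: the same structure has a bond order of 1.31 for C9-C7, a bond order of 1.46 for N5-C1 and a bond order of 1.48 for C7-O3.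

Now the joining atoms. The carbon end shows a charge of -0.19 e on C1 at the reactant end of the path beside a charge of -0.03 e on C1 at the transition state. The oxygen end shows a charge of -0.48 e on O3 at the reactant end of the path beside a charge of -0.44 e on O3 at the transition state.

Where does that put the saddle point on the path? The transition state is early, and along the path the bonds change in one stage.

Energies last. For these, here the level is B3LYP-D3(BJ)/def2-TZVP//B3LYP-D3(BJ)/def2-SVP in the gas phase, energies are told in free energy (harmonic, 1 M) and a barrier is measured from the minimum at the reactant end of the path, save where something else is named. The ring closure costs a 7.2 kcal/mol barrier in free energy (harmonic, 1 M) above the minimum at the reactant end of the path at B3LYP-D3(BJ)/def2-TZVP//B3LYP-D3(BJ)/def2-SVP in the gas phase. The step ends with a reaction energy that comes to -5.4 kcal/mol in free energy (harmonic, 1 M) between the minima at the two ends of the path at B3LYP-D3(BJ)/def2-TZVP//B3LYP-D3(BJ)/def2-SVP in the gas phase.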